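Which bonds change, and how high is the barrier, in the step `O=C(C(F)(F)F)[C@:8]12O[C@H:6]([CH:5]=[CH:1]1)[C:7](C(F)(F)F)=[C:3]2C(F)(F)F>>O=C(C(F)(F)F)[c:8]1o[cH:6][c:7](C(F)(F)F)[c:3]1C(F)(F)F.[CH:1]#[CH:5]`?

The step drawn here, read from left to right, is a retro-Diels-Alder loss of an alkyne from a 7-oxanorbornadiene to a furan.

C8 carries a trifluoroacetyl group and C6 a hydrogen. These two carbons are the bridgeheads, and the ring oxygen joins them. C8 has four neighbours: the carbonyl carbon of that group, the oxygen, C1 and C3. C6 also has four: its hydrogen, the oxygen, C5 and C7. C3 and C7 each carry a trifluoromethyl group and are joined by a double bond. C1 and C5 each carry a hydrogen and no other group, and they too are joined by a double bond. Around the carbons alone the skeleton is a six-membered ring, and through the oxygen each of the two unsaturated bridges closes a five-membered ring. C8 and C6 are stereocentres as drawn.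

Two bonds break in the step: C8-C1 and C6-C5. These are the two bonds that tie the C1-C5 unit to the bridgeheads. No bond forms between atoms that were unbonded in the reactant, and every further change is one of bond order. C1-C5 rises to a triple bond, and C1 and C5, each with its hydrogen, become the two carbons of acetylene. C8-C3 rises to a double bond. C7-C6 rises to a double bond. C3-C7 drops to a single bond. The two carbon-oxygen bonds of the bridge stand on both sides of the arrow as single ring bonds. One molecule becomes two. The remaining ring is the five-membered furan, closed through the oxygen, with the trifluoroacetyl group on C8, the trifluoromethyl groups on C3 and C7, and a hydrogen on C6; it has no stereocentre.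

In this class one molecule passes through the saddle point; level, geometries and harmonic frequencies: B3LYP-D3(BJ)/def2-SVP; an ideal gas, 298.15 K, 1 atm; barriers count from the reactant at its lowest located minimum.

A Gibbs free energy of activation adds to the electronic barrier the changes in zero-point energy, thermal enthalpy and, times minus the temperature, entropy.

A correction of -2.9 kcal/mol leads from 33.6 kcal/mol in electronic energy to 30.7 kcal/mol in free energy.

One molecule keeps its translation and nearly all its rotation: the entropy term alone comes to -0.5 kcal/mol.

In the 196 reactions counted for this class the median correction is -3.8 kcal/mol, four in five from -4.4 kcal/mol to -3.0 kcal/mol; here it lies over that range.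

Among these reactions a correction of -3.8 kcal/mol brought the electronic barrier to the one in free energy, within a margin of 0.8 kcal/mol, in at least four cases in five.

What the median correction gives here, 29.8 kcal/mol, misses the computed 30.7 kcal/mol by 0.9 kcal/mol: outside the margin.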